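`C[CH:5]=[O:1].C/[CH:6]=[C:3](/C)N`

Look at the ring of four atoms in which everything happens here: O1, C5, C6 and C3. You get it by laying the aldehyde `C[CH:5]=[O:1]` alongside the amino-substituted alkene `C/[CH:6]=[C:3](/C)N`. In the aldehyde, C5 carries a methyl group and is doubly bonded to O1. In the alkene, C6 carries a methyl group, while C3 carries a methyl group and the amino group, and the two carbons share a double bond. The product is `C[CH:5]1[O:1][C:3](C)(N)[CH:6]1C`, a saturated ring holding one oxygen and three carbons.

What has to change? Read it off the drawings. C6-C5 forms, and it is a carbon-carbon bond. C3-O1 forms, and it is a carbon-oxygen bond. C3-C6 drops to a single bond, and C5-O1 drops to a single bond as well. Those four bonds are the four edges of the ring, so each ring atom takes part in two of the changes.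

That leaves you with questions which the drawings do not settle. Do the two new bonds grow side by side, or does one run in front of the other? Where on the path does the top of the energy profile lie? How high is it?

Two conventions, then we walk the path. For the energies, the level is B3LYP-D3(BJ)/def2-SVP in the gas phase and the energies are given in electronic energy, unless something else is named; a barrier is counted from the complex of the two partners. For the bonds, by bond order is meant the Wiberg bond order in the IAO basis.

Start on the reactant side of the summit and keep your eye on the two gaps that must close, the one between the two carbons and the one between carbon and oxygen. In the calculation, 24% into the stretch of the path in which the bonds change, the electronic energy at B3LYP-D3(BJ)/def2-SVP in the gas phase stands at 18.3 kcal/mol above the complex of the two partners; C6-C5 is 2.11 Å long (bond order 0.28), C3-O1 is 2.70 Å long (0.05). Note both lengths and both bond orders for yourself.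

Where is the top? The computed path has it that the transition state comes at 54% of the stretch of the path in which the bonds change.

Now cross the summit and look at the same two pairs of atoms again on the product side, asking of each pair what is still left to do. There, 76% into the stretch of the path in which the bonds change, the electronic energy at B3LYP-D3(BJ)/def2-SVP in the gas phase stands at 22.7 kcal/mol above the complex of the two partners; C6-C5 is 1.53 Å long (bond order 0.96), C3-O1 is 2.01 Å long (0.51). Set these values against the ones you noted a moment ago, pair by pair.

So what is the sequence of the two new bonds? Here the answer comes directly: along the path C3-O1 lags behind C6-C5.

And how many stages does that make? According to the bond orders, along the path the bonds change in one stage.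

The last question is the height of the climb. The path we have just walked has a 33.0 kcal/mol barrier in electronic energy above the complex of the two partners at B3LYP-D3(BJ)/def2-SVP in the gas phase. What does a second look at the same geometries say? A single-point energy on them yields a 32.0 kcal/mol barrier in electronic energy above the complex of the two partners at ωB97M-V/def2-TZVP//B3LYP-D3(BJ)/def2-SVP in the gas phase.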